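A: What the forecaster could see: the drawn reactant `C[C:3](C[C:2](=O)[NH:9]O)=[O:5]`, the drawn product `C[C:3]1([NH:9]O)C[C:2](=O)[O:5]1`, and which bonds change. What it could not see: any length, any bond order, any energy.

B: Then read me the drawings.

A: In the reactant N9 is bonded to C2, and C3 carries O5 as a double bond. In the product N9 is bonded to C3, and O5 bridges C3 and C2 inside a ring of four atoms. N9-C3 forms, C2-O5 forms, N9-C2 breaks. C3-O5 drops to a single bond.

B: And the reasoning toward a barrier?

A: The forecaster reasoned that C2 would be a poor acceptor, since the lone pair on its nitrogen was thought to be shared with the neighbouring carbonyl group. It thought the ketone oxygen would be a weak nucleophile. It reasoned that the nitrogen should give up its amide stabilisation as its old bond lengthens. Three bonds reorganising in a tight arrangement should then cost a great deal, the forecaster argued.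

B: What did it say of the look of the transition state?

A: The forecaster judged that the small lactone ring would put the product above the reactant. The forecaster concluded that the transition state should therefore be late, and that both forming bonds should be short there.

The RGD1 data set reports no path followed from this saddle point at a DFT level; it assigned the saddle point to this reaction with a trained classifier. The saddle point and the energies are the set's: electronic energies at B3LYP-D3/TZVP in the gas phase, each side as the set optimised it. Ours, at B3LYP-D3(BJ)/def2-SVP on the set's geometries, are the bond orders (Wiberg, IAO basis) and the IAO charges.

B: Geometry, then. Where does the nitrogen sit at the saddle point?

A: The reacting atoms form a ring of four atoms there, and the optimised structure has N9-C3 measuring 1.55 Å at the transition state. On that distance: the forecast of 1.95 Å for N9-C3 is 0.40 Å longer than the calculated value.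

B: And the oxygen's new bond?

A: The same structure shows C2-O5 measuring 2.09 Å. The forecast of 1.90 Å for C2-O5 is 0.19 Å shorter than the calculated value.

B: What of the bond that breaks?

A: It appears as N9-C2 measuring 1.89 Å.

B: How do the bond orders divide up the change?

A: As shares of each bond's change: N9-C3 stands at 81% of its change in bond order, and C2-O5 stands at 28% of its change in bond order. At the transition state, C2-O5 is less advanced than N9-C3. For the breaking bond, N9-C2 stands at 63% of its change in bond order at the transition state.

B: And averaged?

A: On average the three forming and breaking bonds stand at 57% of their change in bond order. As to where the saddle point lies between the two sides, the blind forecast that the transition state would be late does not hold: the saddle point is central.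

B: Now the energies. How do the two sides compare?

A: The calculation finds a 14.3 kcal/mol reaction energy. For the back reaction there is a reverse barrier above the product that comes to 51.2 kcal/mol.

B: How high is the forward climb?

A: The forward direction has a 65.4 kcal/mol barrier above the reactant. Concerning this height, the blind forecast of 44.0 kcal/mol for the barrier lies 21.4 kcal/mol under the calculated value.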